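Let us start with the reactant, class, and read it off the board: `CC(C)(C1CCC1)[c:6]1[n:3][s:2][c:1](=O)[o:7]1`. You are looking at a five-membered ring built from C1, S2, N3, C6 and O7. What sits on these atoms? C1 carries a carbonyl oxygen outside the ring, and its ring neighbours are S2 and O7, so this carbon is bonded to two oxygens and one sulfur. C6 carries a quaternary carbon bearing two methyl groups and a cyclobutyl ring, and its ring neighbours are N3 and O7. S2, N3 and O7 carry no substituent at all.

Now here is the step as drawn, with the labels kept on the reacting atoms: `CC(C)(C1CCC1)[c:6]1[n:3][s:2][c:1](=O)[o:7]1>>CC(C)(C1CCC1)[C:6]#[N+:3][S-:2].O=[C:1]=[O:7]`. The step drawn here, read from left to right, is a loss of carbon dioxide from a 1,3,4-oxathiazol-2-one to a nitrile sulfide.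

Compare the two sides of the arrow. On the right, C1 stands with both of its oxygens in `O=[C:1]=[O:7]`. The other fragment, `CC(C)([C:6]#[N+:3][S-:2])C1CCC1`, is an open chain running from C6 through N3 to S2, with a positive formal charge on N3 and a negative one on S2. The ring is gone, so two ring bonds must break: C6-O7 and S2-C1. You also see C6-N3 drawn as a triple bond on that side, and C1-O7 drawn as a double bond.

Two conventions before we walk the path. Unless something else is named, an energy here is an electronic energy at B3LYP-D3(BJ)/def2-SVP in the gas phase, and a barrier is counted from the minimum at the reactant end of the path. Bond orders are Wiberg bond orders in the IAO basis and charges are IAO charges.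

Now look at C6-O7 and S2-C1: 25% into the stretch of the path in which the bonds change, the electronic energy at B3LYP-D3(BJ)/def2-SVP in the gas phase stands at 23.5 kcal/mol above the minimum at the reactant end of the path; C6-O7 is 1.80 Å long (bond order 0.59), S2-C1 is 1.99 Å long (0.79).

Where does the transition state lie? The transition state comes at 46% of the stretch of the path in which the bonds change. And how far have the two breaking bonds come by then? The two breaking bonds have made 61% of their change in bond order at the transition state, on average: by that measure (under 40% early, over 60% late) it is late; where it lies on the way, in per cent of the stretch, is another measure. How high does it stand? The calculation gives a barrier in electronic energy above the minimum at the reactant end of the path at B3LYP-D3(BJ)/def2-SVP in the gas phase that comes to 30.0 kcal/mol. Beside it stands a barrier in electronic energy above the minimum at the reactant end of the path at ωB97M-V/def2-TZVP//B3LYP-D3(BJ)/def2-SVP in the gas phase that comes to 35.7 kcal/mol.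

Do C6-O7 and S2-C1 change together, or one after the other? Along the path S2-C1 lags behind C6-O7. For the two bonds on their own, C6-O7 is half changed at 30% of the stretch of the path in which the bonds change, and S2-C1 is half changed at 49% of that stretch. Along the path the bonds change in one stage.

Stay with C6-O7 and S2-C1 once more: 99% into the stretch of the path in which the bonds change, the electronic energy at B3LYP-D3(BJ)/def2-SVP in the gas phase stands at 16.2 kcal/mol above the minimum at the reactant end of the path; C6-O7 is 2.52 Å long (bond order 0.02), S2-C1 is 2.72 Å long (0.11).

The point at 99% of that stretch is not the path's end: its energy stands 8.9 kcal/mol above the minimum at the product end of the path. Your step comes out with a 7.3 kcal/mol reaction energy in electronic energy between the minima at the two ends of the path at B3LYP-D3(BJ)/def2-SVP in the gas phase.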